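`N#CC[C:8](CC#N)=[C:9]=O.FC(F)(F)[C:2]#[CH:1]>>N#CC[C:8]1(CC#N)[C:9](=O)[CH:1]=[C:2]1C(F)(F)F`

`O=[C:9]=[C:8](F)F.FC(F)(F)[C:2]#[CH:1]>>O=[C:9]1[C:8](F)(F)[C:2](C(F)(F)F)=[CH:1]1`

Read from left to right, both reactions drawn here are of one class: each is a [2+2] cycloaddition of a ketene with an alkyne to a cyclobutenone.

The cyanomethyl member and the fluoro member share one alkyne partner, a terminal alkyne: C1 bears a hydrogen atom, C2 bears a trifluoromethyl group, and a triple bond joins C1 and C2. The ketene partner of each member has C9 as its central carbon, doubly bonded to oxygen and to C8, and C8 as its terminal carbon. The bond changes are the same in the two members. C8-C2 forms and C9-C1 forms. As drawn, no bond breaks in either reaction. C8-C9 drops to a single bond, and C1-C2 drops to a double bond.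

The one change between the members lies on C8. In the cyanomethyl member, C8 carries two cyanomethyl groups, each attached through its methylene carbon, which in turn bears a cyano group. In the fluoro member, C8 carries two fluorine atoms, each bonded to it directly. C8 is thus an atom that gains a bond, and the varied groups stay on it in the product.

Each product is a four-membered carbocycle with one ring carbonyl group and one ring carbon-carbon double bond. In it, C9 bears the carbonyl oxygen, C1 and C2 are the doubly bonded pair, and C8 stands between C9 and C2, still bearing its two cyanomethyl groups in the cyanomethyl member and its two fluorine atoms in the fluoro member.

The level and the medium stay the same throughout: B3LYP-D3(BJ)/def2-SVP, in the gas phase; the two barriers have the same kind of zero: the separated molecules; at 1.0 kcal/mol or less a gap counts as too close to call; each structure is optimised at B3LYP-D3(BJ)/def2-SVP, and the harmonic frequencies are computed on it at the same level; the free energies are for 298.15 K, each molecule taken as an ideal gas at 1 atm; the free energy, unlike the electronic energy, counts that two separate molecules give up free motion to reach one saddle point.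

In electronic energy one finds a barrier of 24.7 kcal/mol for the cyanomethyl member and of 8.3 kcal/mol for the fluoro member: the fluoro member has the lower barrier, by 16.4 kcal/mol.

In free energy the calculation gives 36.2 kcal/mol for the cyanomethyl member and 19.1 kcal/mol for the fluoro member: the fluoro member has the lower barrier, by 17.1 kcal/mol.

The cyanomethyl member's barrier moves by +11.5 kcal/mol from electronic energy to free energy, the fluoro member's by +10.8 kcal/mol; the gap between the two, counted as the fluoro member's barrier less the cyanomethyl member's, changes from -16.4 kcal/mol to -17.1 kcal/mol, by 0.7 kcal/mol.

Among 66 counted pairs that 59 reactions of the class form, the sizes of the moves have these medians: 11.6 kcal/mol for a barrier, 1.0 kcal/mol for a gap; for eight of ten gaps the move is 1.9 kcal/mol or less; counted over the 57 pairs whose gap is called in electronic energy: the same order in free energy in 51, the other order in none, too close to call in 6; this pair is one of those counted.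

As for a further pair of this class, the gap in electronic energy carries over to free energy as it is, within 1.9 kcal/mol in eight cases of ten; the barriers themselves move at least twice as far: 11.6 kcal/mol in the median against 1.0 kcal/mol; the 1.9 kcal/mol comes from the spread of the gaps' moves and says nothing of the error of the harmonic treatment.

For this pair the gap's move is 0.7 kcal/mol: within the 1.9 kcal/mol that covers eight cases of ten; and the order stands: the lower barrier is the fluoro member's in electronic energy and in free energy.

How often such an estimate holds was counted on some computed cases of the class; for further cases it may hold less often.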